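In `C[C:6]#[N+:2][CH2-:5].C[C:8]#[C:7]C(F)F>>C[C:6]1=[N:2][CH2:5][C:8](C)=[C:7]1C(F)F`, a methyl group sits on C6 of `[CH2-:5][N+:2]#[C:6]C`, while `C[C:8]#[C:7]C(F)F` has a methyl group on C8 and a difluoromethyl group on C7. As drawn, from left to right, this step is a 1,3-dipolar cycloaddition of a nitrile ylide to an alkyne. In the nitrile ylide, C6 is joined by a triple bond to N2, which bears the formal positive charge. N2 is joined by a single bond to C5, a methylene end that bears the formal negative charge. In the alkyne, a triple bond links C7 and C8. The two ends of the ylide, C6 and C5, each bond to one alkyne carbon: C6-C7 forms and C5-C8 forms. The methyl-bearing C6 thereby binds the carbon with the difluoromethyl group, and the methylene end binds the carbon with the methyl group. New in the product `C[C:6]1=[N:2][CH2:5][C:8](C)=[C:7]1C(F)F` is a neutral five-membered ring of C6, N2, C5, C8 and C7. In this ring, a carbon-nitrogen double bond joins C6 to N2, and C7-C8 is a double bond.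

Counted from the complex of the two partners: electronic energies, gas phase, geometries from B3LYP-D3(BJ)/def2-SVP throughout. Between B3LYP-D3(BJ)/def2-SVP and B3LYP-D3(BJ)/def2-TZVP this step's barrier moves by +0.7 kcal/mol: from 7.2 kcal/mol to 7.9 kcal/mol. Its class, 42 steps computed alike, has a median of +0.4 kcal/mol for that change, with eight of ten from -0.2 kcal/mol to +0.6 kcal/mol: this step lies over the upper end of that span. The class's median move is small, +0.4 kcal/mol, so it is the allowance that counts; take the barrier at B3LYP-D3(BJ)/def2-SVP of a next step computed alike and add the median of its class; the barrier at B3LYP-D3(BJ)/def2-TZVP should lie within 0.6 kcal/mol of that: the sum lay that near in eight of ten or more of the steps counted. With nothing added this step's barriers at B3LYP-D3(BJ)/def2-SVP and at B3LYP-D3(BJ)/def2-TZVP lie 0.7 kcal/mol apart; the class's median added gives a sum of 7.6 kcal/mol, 0.3 kcal/mol away: within the allowance; the allowance is the greater distance from the median to an end of the span, so a step past the end nearer the median may still lie within it. The 42 steps counted include this step.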